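`C[C:3]1=[C:8]=[N:6][CH2:1][O:7][CH2:9]1`

The bonds that change run round six atoms: C1, O7, C9, C3, C8 and N6. In the starting material `C[C:3]1=[C:8]=[N:6][CH2:1][O:7][CH2:9]1` these atoms make up a six-membered ring, with a methyl group on C3 as the only substituent. C3 is doubly bonded to C8, and C8 is doubly bonded to N6, so the ring carries two double bonds that share one carbon. N6 is tied through the methylene C1 to O7, and O7 through the methylene C9 to C3.

The products are `[CH2:1]=[O:7]` and `[CH2:9]=[C:3](C)[C:8]#[N:6]`. To get there, C1-N6 breaks and C9-O7 breaks, and the molecule comes apart into two fragments. C1 and O7 leave as one fragment, in which C1-O7 rises to a double bond. In the other fragment C9-C3 rises to a double bond, C3-C8 drops to a single bond, and N6-C8 goes from a double bond to the triple bond of a cyano group. At the saddle point the reacting atoms form a ring of six atoms.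

How high is the climb to that saddle point, and how much energy does the fragmentation set free? And how does each number depend on the level that is asked? A word on conventions comes before the numbers: energies are given in electronic energy at B3LYP-D3(BJ)/def2-SVP in the gas phase, unless something else is named, and a barrier is counted from the minimum at the reactant end of the path.

For the geometry's own level, the optimised structures yield a 9.1 kcal/mol barrier in electronic energy above the minimum at the reactant end of the path at B3LYP-D3(BJ)/def2-SVP in the gas phase. The energy of the step is a -30.7 kcal/mol reaction energy in electronic energy between the minima at the two ends of the path at B3LYP-D3(BJ)/def2-SVP in the gas phase.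

Next is the level whose name leaves out the dispersion term, as a single point on the same structures. The calculation finds a 9.5 kcal/mol barrier in electronic energy above the minimum at the reactant end of the path at B3LYP/def2-SVP//B3LYP-D3(BJ)/def2-SVP in the gas phase. Set against the geometry's own level, in electronic energy in the gas phase, the change from B3LYP-D3(BJ)/def2-SVP to B3LYP/def2-SVP//B3LYP-D3(BJ)/def2-SVP moves the barrier, counted from the minimum at the reactant end of the path, by 0.4 kcal/mol, which counts as about the same. For the step as a whole this level has a -32.3 kcal/mol reaction energy in electronic energy between the minima at the two ends of the path at B3LYP/def2-SVP//B3LYP-D3(BJ)/def2-SVP in the gas phase.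

The remaining level has another name in both parts. The single points come out as an 11.2 kcal/mol barrier in electronic energy above the minimum at the reactant end of the path at M06-2X/def2-TZVP//B3LYP-D3(BJ)/def2-SVP in the gas phase, and with it a -30.0 kcal/mol reaction energy in electronic energy between the minima at the two ends of the path at M06-2X/def2-TZVP//B3LYP-D3(BJ)/def2-SVP in the gas phase. As for the shift, in electronic energy in the gas phase, the change from B3LYP-D3(BJ)/def2-SVP to M06-2X/def2-TZVP//B3LYP-D3(BJ)/def2-SVP raises the barrier, counted from the minimum at the reactant end of the path, by 2.0 kcal/mol.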